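Which groups sit on the reacting atoms of `C/[N:6]=[CH:4]/[CH:2]=[C:8](/c1ncco1)[CH3:1]>>C[NH:6]/[CH:4]=[CH:2]\[C:8](c1ncco1)=[CH2:1]`? C1 is a methyl carbon on C8, and C8 also bears an oxazole ring. N6 carries a methyl group and a double bond to C4. C2 and C4 each hold one hydrogen and link the two ends of the chain.

What changes along that chain? The step drawn here, read from left to right, is a [1,5] sigmatropic shift of hydrogen from a methyl group, cis to the imine carbon and facing the lone pair of nitrogen, to the nitrogen of a 1-azadiene, giving a dienamine. The H1-N6 bond forms and the H1-C1 bond breaks. C4-N6 drops to a single bond, C2-C4 rises to a double bond, C8-C2 drops to a single bond and C1-C8 rises to a double bond.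

How hard should that be? From the structures one would expect a cyclic transition state with H1 shared between C1 and N6. The forecaster reasoned that the H1-C1 bond would have to stretch and that the chain would have to coil to bring its two ends close. It thought that nitrogen should accept hydrogen better than a terminal carbon. A barrier somewhat beneath that of hydrogen shifts across all-carbon pentadienes would then be expected.

Which side should lie lower? The forecaster judged that the imine form would be more stable than the enamine form and that a terminal alkene would be less stable than an internal one. It expected the extended conjugation and the oxazole ring to temper this, and the step should still be mildly endothermic.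

How high is the saddle point, then? Unless the sentence names something else, read every energy as electronic energy at ωB97M-V/def2-TZVP on geometries from B3LYP-D3(BJ)/def2-SVP in the gas phase and every barrier as measured from the reactant at its lowest located minimum. The saddle point stands at a barrier of 32.1 kcal/mol above the reactant at its lowest located minimum, in electronic energy at ωB97M-V/def2-TZVP//B3LYP-D3(BJ)/def2-SVP in the gas phase. Concerning the barrier, the blind forecast of 33.0 kcal/mol for the barrier in electronic energy above the reactant at its lowest located minimum at ωB97M-V/def2-TZVP//B3LYP-D3(BJ)/def2-SVP in the gas phase was 0.9 kcal/mol too high, which counts as a hit.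

What happens to that number when the kind of energy changes? The vibrations enter with a barrier of 29.4 kcal/mol above the reactant at its lowest located minimum, in electronic energy with zero-point energy at ωB97M-V/def2-TZVP//B3LYP-D3(BJ)/def2-SVP in the gas phase. Next comes a barrier of 28.7 kcal/mol above the reactant at its lowest located minimum, in enthalpy at ωB97M-V/def2-TZVP//B3LYP-D3(BJ)/def2-SVP in the gas phase. The calculation then arrives at a barrier of 30.2 kcal/mol above the reactant at its lowest located minimum, in free energy (harmonic, 1 atm) at ωB97M-V/def2-TZVP//B3LYP-D3(BJ)/def2-SVP in the gas phase. A separate treatment of the low modes gives a barrier of 30.2 kcal/mol above the reactant at its lowest located minimum, in free energy (low modes after Grimme, 1 atm) at ωB97M-V/def2-TZVP//B3LYP-D3(BJ)/def2-SVP in the gas phase. For a dissolved species the standard state of a free energy is the reference concentration, unit molarity, at which its chemical potential is counted. That reference appears in a barrier of 30.2 kcal/mol above the reactant at its lowest located minimum, in free energy (harmonic, 1 M) at ωB97M-V/def2-TZVP//B3LYP-D3(BJ)/def2-SVP in the gas phase. Beside it stands a barrier of 30.2 kcal/mol above the reactant at its lowest located minimum, in free energy (low modes after Grimme, 1 M) at ωB97M-V/def2-TZVP//B3LYP-D3(BJ)/def2-SVP in the gas phase.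

Does the level matter on fixed geometries? On the geometries optimised at B3LYP-D3(BJ)/def2-SVP, the saddle point's and those of the minima on both sides, the barrier in electronic energy above the reactant at its lowest located minimum in the gas phase comes to 27.5 kcal/mol at B3LYP-D3(BJ)/def2-SVP, 32.6 kcal/mol at B3LYP/6-31G(d), 28.8 kcal/mol at ωB97X-D/def2-SVP, 31.5 kcal/mol at ωB97X-D/def2-TZVP and 32.1 kcal/mol at ωB97M-V/def2-TZVP. How far does each stand from the level of the geometry? To begin, with B3LYP-D3(BJ)/def2-SVP as the reference, B3LYP/6-31G(d)//B3LYP-D3(BJ)/def2-SVP gives a barrier, counted from the reactant at its lowest located minimum, that is 5.1 kcal/mol higher, in electronic energy in the gas phase. Next, with B3LYP-D3(BJ)/def2-SVP as the reference, ωB97X-D/def2-SVP//B3LYP-D3(BJ)/def2-SVP gives a barrier, counted from the reactant at its lowest located minimum, that is 1.3 kcal/mol higher, in electronic energy in the gas phase. Then, with B3LYP-D3(BJ)/def2-SVP as the reference, ωB97X-D/def2-TZVP//B3LYP-D3(BJ)/def2-SVP gives a barrier, counted from the reactant at its lowest located minimum, that is 4.0 kcal/mol higher, in electronic energy in the gas phase.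

And the medium? Four continuum settings remain. The barrier, counted from the reactant at its lowest located minimum, moves by 0.4 kcal/mol on the way from the gas phase into a conductor-like polarizable continuum model of toluene, at B3LYP-D3(BJ)/def2-SVP, in electronic energy: the two values count as about the same. The barrier, counted from the reactant at its lowest located minimum, moves by 0.0 kcal/mol on the way from the gas phase into the SMD (solvation model based on density) continuum model of toluene, at B3LYP-D3(BJ)/def2-SVP, in electronic energy: the two values count as about the same. The barrier, counted from the reactant at its lowest located minimum, moves by 0.6 kcal/mol on the way from the gas phase into a conductor-like polarizable continuum model of acetonitrile, at B3LYP-D3(BJ)/def2-SVP, in electronic energy: the two values count as about the same. The barrier, counted from the reactant at its lowest located minimum, moves by 0.4 kcal/mol on the way from the gas phase into the SMD (solvation model based on density) continuum model of acetonitrile, at B3LYP-D3(BJ)/def2-SVP, in electronic energy: the two values count as about the same.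

Where does the step lead? The path shows a reaction energy of 4.7 kcal/mol between the minima at the two ends of the path, in electronic energy at ωB97M-V/def2-TZVP//B3LYP-D3(BJ)/def2-SVP in the gas phase. The same path has a reaction energy of 4.8 kcal/mol between the minima at the two ends of the path, in electronic energy at B3LYP-D3(BJ)/def2-SVP in the gas phase. The step costs a reaction energy of 5.8 kcal/mol between the reactant and the product, each at its lowest located minimum, in electronic energy at ωB97M-V/def2-TZVP//B3LYP-D3(BJ)/def2-SVP in the gas phase. The blind forecast of 5.0 kcal/mol for the reaction energy in electronic energy between the reactant and the product, each at its lowest located minimum at ωB97M-V/def2-TZVP//B3LYP-D3(BJ)/def2-SVP in the gas phase was 0.8 kcal/mol too low, which counts as a hit.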